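Student: I have the two molecules in front of me, so what can I read off them, and what does the calculation say about the way from one to the other?

Tutor: Let us begin with the drawing, and take it slowly. `c1ccc([C:8]#[N+:7][S-:6])cc1.COCC[C:3]#[CH:9]>>COCC[c:3]1[c:8](-c2ccccc2)[n:7][s:6][cH:9]1`

Go through the left-hand side atom by atom. C8 carries the phenyl ring and is joined by a triple bond to N7, which bears the positive formal charge. N7 is joined to S6, which bears the negative formal charge. So C8, N7 and S6 stand in a row, with C8 and S6 at its two ends. In the other molecule, C3 and C9 are the two carbons of the triple bond. C3 carries a chain of two methylene groups that ends in the methoxy group, and C9 carries a hydrogen.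

The molecule on the right holds a five-membered ring. To reach it, two bonds form: C8-C3 and S6-C9. The phenyl ring on C8 and the chain on C3 are carried across as drawn, so these two groups end up on neighbouring ring atoms, while C9 keeps its hydrogen and stands next to S6. C8-N7 and C3-C9, both drawn triple on the left, lie inside the ring on the right.

The step drawn here, read from left to right, is a 1,3-dipolar cycloaddition of a nitrile sulfide to an alkyne.

Two conventions will help you read the numbers: unless something else is named, an energy here is an electronic energy at B3LYP-D3(BJ)/def2-SVP in the gas phase and a barrier is counted from the complex of the two partners. The bond orders are of Wiberg's kind, in the IAO basis and the charges are IAO charges.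

Now walk along the path from the reactant end. Where does the transition state lie? 25% of the stretch of the path in which the bonds change lies before the transition state. Look at C8-C3 and S6-C9 at that place: the point at 25% of the stretch of the path in which the bonds change has an electronic energy at B3LYP-D3(BJ)/def2-SVP in the gas phase of 16.2 kcal/mol above the complex of the two partners, with 2.34 Å for C8-C3 (bond order 0.23), 2.65 Å for S6-C9 (0.26).

How high is the barrier? The calculation puts it as a barrier of 16.2 kcal/mol above the complex of the two partners, in electronic energy at B3LYP-D3(BJ)/def2-SVP in the gas phase. Beside it stands a barrier of 18.4 kcal/mol above the complex of the two partners, in electronic energy at ωB97M-V/def2-TZVP//B3LYP-D3(BJ)/def2-SVP in the gas phase.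

How far have the two forming bonds come at the transition state? The two forming bonds have made 20% of their change in bond order at the transition state, on average: by that measure (under 40% early, over 60% late) it is early; where it lies on the way, in per cent of the stretch, is another measure. The path has a single stage.

Now turn to C8-C3 and S6-C9 once more: the point at 98% of the stretch of the path in which the bonds change has an electronic energy at B3LYP-D3(BJ)/def2-SVP in the gas phase of 58.1 kcal/mol below the complex of the two partners, with 1.48 Å for C8-C3 (bond order 1.15), 1.89 Å for S6-C9 (1.11). From the point at 98% of that stretch the energy has 10.9 kcal/mol yet to fall to the minimum at the product end of the path. The calculation gives a reaction energy that comes to -69.0 kcal/mol between the minima at the two ends of the path, in electronic energy at B3LYP-D3(BJ)/def2-SVP in the gas phase. This step's reaction energy is better taken from ωB97M-V/def2-TZVP, which on the same geometries gives -77.8 kcal/mol.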